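`CC(=O)O/[CH:2]=[CH:7]/[CH:3]=[CH:9]/CCC[CH:6]=[CH2:4]`

Which groups sit on the reacting atoms? The acetoxy group sits on C2, at one end of an open chain of four carbons. C2 is double-bonded to C7, C7 is singly bonded to C3, and C3 is double-bonded to C9. A chain of three methylene groups links C9 to C6, and C6 is double-bonded to the terminal methylene carbon C4.

As drawn, the reaction is `CC(=O)O/[CH:2]=[CH:7]/[CH:3]=[CH:9]/CCC[CH:6]=[CH2:4]>>CC(=O)O[C@@H:2]1[CH2:4][C@H:6]2CCC[C@@H:9]2[CH:3]=[CH:7]1`. As drawn, from left to right, this step is an intramolecular Diels-Alder reaction.

Which bonds change? C9-C6 forms and C2-C4 forms. C3-C7 rises to a double bond. C9-C3 drops to a single bond, C7-C2 drops to a single bond and C6-C4 drops to a single bond. The drawn product has a five-membered ring fused to a six-membered ring. The ring fusion at the saddle point is trans.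

What might one expect from these structures? The forecaster reasoned that the oxygen on C2 would make that end of the diene electron-rich, so C2-C4 should change before C9-C6, but the premise is mistaken: a donor oxygen on C2 enriches the far end of the diene, C9. The forecaster reasoned that C9-C6 should lag as the bond that closes the five-membered ring. The forecaster expected the trans arrangement to twist the short tether and to lift the barrier above that of an intermolecular analogue. The forecaster judged that the bonds would be long and partly formed at the saddle point, so the transition state should be central. The forecaster expected a single transition state, one stage and no intermediate.

Now the calculation. Unless something else is named, an energy here is an electronic energy at B3LYP-D3(BJ)/def2-SVP in the gas phase and a barrier is counted from the minimum at the reactant end of the path, and bond orders are Wiberg bond orders in the IAO basis. Take C9-C6 and C2-C4: the point at 4% of the stretch of the path in which the bonds change has an electronic energy at B3LYP-D3(BJ)/def2-SVP in the gas phase of 9.8 kcal/mol above the minimum at the reactant end of the path, with 2.64 Å for C9-C6 (bond order 0.06), 2.68 Å for C2-C4 (0.06).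

Where does the transition state lie? The transition state lies at 46% of the stretch of the path in which the bonds change. The blind forecast that the transition state would be central does not hold: the two forming bonds have made 36% of their change in bond order at the transition state, on average: by that measure (under 40% early, over 60% late) it is early; where it lies on the way, in per cent of the stretch, is another measure.

How high is the barrier? The calculation gives a barrier of 23.6 kcal/mol above the minimum at the reactant end of the path, in electronic energy at ωB97M-V/def2-TZVP//B3LYP-D3(BJ)/def2-SVP in the gas phase. The path's own profile has a barrier of 19.5 kcal/mol above the minimum at the reactant end of the path, in electronic energy at B3LYP-D3(BJ)/def2-SVP in the gas phase. The blind forecast of 27.0 kcal/mol for the barrier in electronic energy above the minimum at the reactant end of the path at B3LYP-D3(BJ)/def2-SVP in the gas phase proved 7.5 kcal/mol too high.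

Do C9-C6 and C2-C4 change together or one after the other? The blind forecast that C2-C4 would change before C9-C6 along the path does not hold: along the path C2-C4 and C9-C6 change together. C9-C6 is half changed at 55% of the stretch of the path in which the bonds change, and C2-C4 is half changed at 55% of that stretch. At the saddle point, C9-C6 and C2-C4 are about equally far along at the transition state.

How many stages does the path have? The blind forecast that the path would run in one stage holds: the path has a single stage.

Now C9-C6 and C2-C4 once more: the point at 50% of the stretch of the path in which the bonds change has an electronic energy at B3LYP-D3(BJ)/def2-SVP in the gas phase of 19.3 kcal/mol above the minimum at the reactant end of the path, with 2.15 Å for C9-C6 (bond order 0.42), 2.20 Å for C2-C4 (0.43). The path goes on beyond the point at 50% of that stretch: the energy there is still 53.2 kcal/mol above the minimum at the product end of the path. The calculation gives a -33.9 kcal/mol reaction energy between the minima at the two ends of the path, in electronic energy at B3LYP-D3(BJ)/def2-SVP in the gas phase.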